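`CO[NH:1][NH2:9].O=[C:6]=[NH:2]`

Six atoms close the ring in which everything happens here: N1, H1, C6, N2, H9 and N9. N1 and N9 belong to `CO[NH:1][NH2:9]`, where they are joined to each other and each carries one of the two hydrogens. C6 and N2 belong to `O=[C:6]=[NH:2]`, where they are drawn with a double bond between them. The products are `[H]/[N:9]=[N:1]\OC` and `O=[CH:6][NH2:2]`.

What has to change can be read from the drawings. H1 leaves its nitrogen, so N1-H1 breaks, and C6-H1 forms. H9 leaves the other nitrogen, so N9-H9 breaks, and N2-H9 forms. N1-N9 rises to a double bond, and N2-C6 drops to a single bond. Two hydrogens cross from one molecule to the other, and the drawings say nothing about the manner of the crossing.

So what has to be known? Does the path run in one stage or in several? Where on it does the transition state lie? Which of the four bonds to hydrogen has come how far there? How high is the barrier?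

Any word on how far a bond has come needs a yardstick: by bond order is meant the Wiberg bond order in the IAO basis, by charge the IAO charge. Any energy needs a convention as well: barriers are counted from the complex of the two partners; unless something else is named they are given in electronic energy, in the gas phase, at B3LYP-D3(BJ)/def2-SVP.

On the number of stages, the path has a single stage.

Now to the reactant side of the path, where the thing to look at is each hydrogen between its old partner and its new one. In the calculation, 26% into the stretch of the path in which the bonds change, the electronic energy at B3LYP-D3(BJ)/def2-SVP in the gas phase stands at 34.8 kcal/mol above the complex of the two partners; C6-H1 is 1.61 Å long (bond order 0.16), N2-H9 is 1.75 Å long (0.11), N1-H1 is 1.11 Å long (0.74), N9-H9 is 1.04 Å long (0.80).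

Where does the top come? According to the computed path, the transition state lies at 41% of the stretch of the path in which the bonds change. By another measure, judged by how far the bond changes have come, the transition state is early.

Do the two hydrogens stand alike at that top? For H1, the bond that is given up can be set against the bond that is made: N1-H1 and C6-H1 are about equally far along at the transition state. Across the ring, the two breaking bonds can be set side by side: N1-H1 is further along than N9-H9 at the transition state. For the two forming bonds, at the transition state, C6-H1 is further along than N2-H9.

Where along the path does each bond reach its midpoint? For the pair on H1, C6-H1 is half changed at 39% of the stretch of the path in which the bonds change, and N1-H1 is half changed at 39% of that stretch. For the pair on H9, N2-H9 is half changed at 54% of that stretch, and N9-H9 is half changed at 53% of that stretch.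

How high is the top itself? The optimised saddle point has a barrier in electronic energy above the complex of the two partners at B3LYP-D3(BJ)/def2-SVP in the gas phase that comes to 41.2 kcal/mol. A sceptic asks for a second opinion on the same geometry, and it is a barrier in electronic energy above the complex of the two partners at ωB97M-V/def2-TZVP//B3LYP-D3(BJ)/def2-SVP in the gas phase that comes to 55.2 kcal/mol.

What remains is the product end, where the question is what the old bonds to nitrogen have become and where the energy stands: 99% into the stretch of the path in which the bonds change, the electronic energy at B3LYP-D3(BJ)/def2-SVP in the gas phase stands at 0.4 kcal/mol below the complex of the two partners; C6-H1 is 1.10 Å long (bond order 0.86), N2-H9 is 1.02 Å long (0.85), N1-H1 is 1.83 Å long (0.05), N9-H9 is 1.94 Å long (0.05).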